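`[BH3-:1][NH3+:8].Fc1cc(F)cc(C[CH:9]=[O:5])c1`

Next to the carbonyl carbon C9 stands a methylene group, and next to boron B1 stands the nitrogen N8, in the reaction as drawn: `[BH3-:1][NH3+:8].Fc1cc(F)cc(C[CH:9]=[O:5])c1>>[BH2:1][NH2:8].Fc1cc(F)cc(C[CH2:9][OH:5])c1`. The step drawn here, read from left to right, is a transfer of two hydrogens from an amine borane to a carbonyl group.

What does the boron molecule bring? B1 bears three hydrogens, among them H1, and a formal negative charge. N8 bears three hydrogens, among them H8, and a formal positive charge. B1 and N8 are bonded to each other, and this molecule holds no carbon. Of its six hydrogens, the step uses two: H8 and H1.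

What does the other molecule bring? It is an aldehyde: C9 carries one hydrogen, a double bond to O5 and the methylene group. That methylene group links C9 to a six-membered benzene ring, with fluorine on the two ring carbons meta to the side chain. Neither the ring nor the methylene group has a bond that changes in this step.

Where do the two hydrogens go? H1 leaves B1 and lands on C9: B1-H1 breaks and H1-C9 forms. H8 leaves N8 and lands on O5: H8-N8 breaks and H8-O5 forms.

What becomes of the carbonyl group? C9-O5 drops to a single bond.

What is new in the products? The alcohol has a new hydroxyl group on O5, and C9 now bears two hydrogens, its methylene neighbour and O5. In the boron-nitrogen molecule, B1 and N8 stay bonded and each carries two hydrogens, and the formal charges are gone.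

Barriers from the complex of the two partners, in electronic energy, in the gas phase, on geometries optimised at B3LYP-D3(BJ)/def2-SVP. From the separated molecules this step's barrier at B3LYP/def2-SVP reads 1.9 kcal/mol; they first bind to a complex 7.3 kcal/mol below them, and from that complex the barriers here are counted. Keep basis-set superposition in mind: with a double-zeta basis, partners that sit close use each other's basis functions, so the complex and the saddle point both come out a few kcal/mol too low relative to the separated molecules.

From B3LYP/def2-SVP to B3LYP-D3(BJ)/def2-SVP this step's barrier goes from 9.2 kcal/mol to 8.4 kcal/mol: by -0.8 kcal/mol. For that change the class's median is -1.3 kcal/mol over 155 steps computed alike; eight of ten lie between -2.3 kcal/mol and -0.7 kcal/mol; this step lies inside that span. A next step of this class computed alike: its barrier at B3LYP/def2-SVP plus the class's median, give or take 1.0 kcal/mol, is what to expect at B3LYP-D3(BJ)/def2-SVP: it held in eight of ten or more of these steps. For this step too the sum came within the allowance: 7.9 kcal/mol, 0.5 kcal/mol from its barrier at B3LYP-D3(BJ)/def2-SVP; taken as it is, the barrier at B3LYP/def2-SVP misses that at B3LYP-D3(BJ)/def2-SVP by 0.8 kcal/mol; this step is one of the 155 steps counted.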